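`C[N-:4][N+:5]#[C:9]c1ccc(F)cc1.Cl[C:1]#[CH:8]`

Bonds first: C9-C1 forms and N4-C8 forms, and that is all the making there is; nothing is marked as breaking. The two molecules are `C[N-:4][N+:5]#[C:9]c1ccc(F)cc1` and `Cl[C:1]#[CH:8]`. In the first, N4 carries the methyl group and a formal negative charge, N5 carries the formal positive charge, and C9 is attached to the fluorophenyl ring. In the second, C1 bears the chlorine and C8 the hydrogen. The atoms N4, N5 and C9 are joined in a chain and C1 is joined to C8, so the two new bonds close a ring: `C[n:4]1[n:5][c:9](-c2ccc(F)cc2)[c:1](Cl)[cH:8]1`, a five-membered ring as drawn, with the chlorine-bearing C1 next to the aryl-bearing C9. As drawn, C9-N5 and C1-C8 stop being triple bonds.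

The saddle point and the minima on both sides were optimised at B3LYP-D3(BJ)/def2-SVP; every other level below is a single point on those structures.

Questions to keep open. How high is the climb to the saddle point? What does the ring closure give back? And what number does each of the other levels put on the same climb?

Convention for these notes: unless something else is named, an energy here is an electronic energy at B3LYP-D3(BJ)/def2-SVP in the gas phase, and a barrier is counted from the separated molecules. At the saddle point the calculation finds a barrier in electronic energy above the separated molecules at B3LYP-D3(BJ)/def2-SVP in the gas phase that comes to 3.5 kcal/mol. For the whole step it returns a reaction energy of -116.7 kcal/mol in electronic energy between the separate, relaxed molecules of the two sides at B3LYP-D3(BJ)/def2-SVP in the gas phase.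

Now through the other levels, by name. Starting with the neighbours of the geometry's own level, one single point yields a barrier in electronic energy above the separated molecules at B3LYP/6-31G(d)//B3LYP-D3(BJ)/def2-SVP in the gas phase that comes to 9.0 kcal/mol. As a shift, going from B3LYP-D3(BJ)/def2-SVP to B3LYP/6-31G(d)//B3LYP-D3(BJ)/def2-SVP, in electronic energy in the gas phase, raises the barrier, counted from the separated molecules, by 5.5 kcal/mol. With the other one I have a barrier in electronic energy above the separated molecules at B3LYP-D3(BJ)/6-31G(d)//B3LYP-D3(BJ)/def2-SVP in the gas phase that comes to 2.4 kcal/mol. Here going from B3LYP-D3(BJ)/def2-SVP to B3LYP-D3(BJ)/6-31G(d)//B3LYP-D3(BJ)/def2-SVP, in electronic energy in the gas phase, lowers the barrier, counted from the separated molecules, by 1.2 kcal/mol.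

Next name on my list, which comes out with a barrier in electronic energy above the separated molecules at M06-2X/6-311+G(d,p)//B3LYP-D3(BJ)/def2-SVP in the gas phase that comes to 6.6 kcal/mol. Against the geometry's own level, going from B3LYP-D3(BJ)/def2-SVP to M06-2X/6-311+G(d,p)//B3LYP-D3(BJ)/def2-SVP, in electronic energy in the gas phase, raises the barrier, counted from the separated molecules, by 3.0 kcal/mol. Its value for the whole step is a reaction energy of -117.1 kcal/mol in electronic energy between the separate, relaxed molecules of the two sides at M06-2X/6-311+G(d,p)//B3LYP-D3(BJ)/def2-SVP in the gas phase.

Then the remaining pair of levels, one basis set after the other. For the one, going from B3LYP-D3(BJ)/def2-SVP to ωB97X-D/def2-SVP//B3LYP-D3(BJ)/def2-SVP, in electronic energy in the gas phase, raises the barrier, counted from the separated molecules, by 3.1 kcal/mol. For the other, going from B3LYP-D3(BJ)/def2-SVP to ωB97X-D/def2-TZVP//B3LYP-D3(BJ)/def2-SVP, in electronic energy in the gas phase, raises the barrier, counted from the separated molecules, by 5.8 kcal/mol.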